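Start with what is drawn. One partner is `[CH2:6]=[N+:7]=[N-:2]`, three atoms in a row: a methylene carbon C6, a central nitrogen N7 that carries the formal positive charge, and an end nitrogen N2 that carries the negative one. The other partner is `[CH2:1]=[C:9](C)C1CC1`, an alkene with an open methylene end, C1, and a carbon C9 that bears both a methyl group and a cyclopropyl ring. C9 has no hydrogen at all; C1 has two. With labels the whole change is `[CH2:6]=[N+:7]=[N-:2].C[C:9](C1CC1)=[CH2:1]>>C[C@:9]1(C2CC2)[N:2]=[N:7][CH2:6][CH2:1]1`.

The product `C[C@@:9]1(C2CC2)[CH2:1][CH2:6][N:7]=[N:2]1` tells which ends meet. C6-C1 forms, joining the two methylene carbons. N2-C9 forms, and this puts the end nitrogen on the carbon with the methyl and cyclopropyl groups, which becomes a stereocentre with four different neighbours. C1-C9 drops to a single bond, and so does C6-N7. The product keeps a nitrogen-nitrogen double bond inside a five-membered ring, and the cyclopropyl ring comes through untouched as a substituent.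

That leaves several things open which the drawings cannot tell. Does the ring close in a single pass over one hill, or is there a stop on the way? Where on the path is the top of the hill, and how high is it? How long are the two new bonds at that place?

Some conventions are needed to read what comes next: by bond order is meant the Wiberg bond order in the IAO basis, by charge the IAO charge. For the energies, barriers are counted from the complex of the two partners; unless something else is named they are given in electronic energy, in the gas phase, at B3LYP-D3(BJ)/def2-SVP.

On the overall course, the calculation finds that the path runs in one stage. The reacting atoms form a ring of five atoms at the transition state: C6, N7, N2, C9 and C1.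

Now walk along it from the reactant end, and look at the two gaps that have to close, the one between the methylene carbons and the one between N2 and the substituted carbon. At the opening of the stretch, 3% into the stretch of the path in which the bonds change, the electronic energy at B3LYP-D3(BJ)/def2-SVP in the gas phase stands at 9.7 kcal/mol above the complex of the two partners; C6-C1 is 2.64 Å long (bond order 0.07), N2-C9 is 2.62 Å long (0.05).

The next place to look is the top of the hill, again with an eye on the same two distances and their bond orders. As computed, the transition state lies at 35% of the stretch of the path in which the bonds change, and judged by how far the bond changes have come, the transition state is early. There, 35% into the stretch of the path in which the bonds change, the electronic energy at B3LYP-D3(BJ)/def2-SVP in the gas phase stands at 18.3 kcal/mol above the complex of the two partners; C6-C1 is 2.24 Å long (bond order 0.36), N2-C9 is 2.33 Å long (0.26).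

How far along does each new bond reach the midpoint of its change? In the calculation, C6-C1 is half changed at 44% of the stretch of the path in which the bonds change, and N2-C9 is half changed at 52% of that stretch.

What remains is the height of the hill as a single figure. The path itself has an 18.3 kcal/mol barrier in electronic energy above the complex of the two partners at B3LYP-D3(BJ)/def2-SVP in the gas phase. A second energy evaluation on the same geometries yields a 20.9 kcal/mol barrier in electronic energy above the complex of the two partners at ωB97M-V/def2-TZVP//B3LYP-D3(BJ)/def2-SVP in the gas phase.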